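Faced with `N1(C)CCN(CC1)c1nc2c[c:8](cc(c2o1)OC)[Cl:4].c1cc[n-:2]c1>>c1cc[n:2](c1)-[c:8]1cc2c(oc(n2)N2CCN(CC2)C)c(OC)c1.[Cl-:4]`, the forecaster thought that C8 should be a poor site for attack. The change drawn is an attack by an anionic nucleophile on an aromatic carbon that bears a halogen. In the drawing the substrate bears Cl4 on C8, and N2 of the pyrrolide carries the negative charge. The bond C8-N2 forms and the bond C8-Cl4 breaks.

The forecaster reasoned that C8 had no strong acceptor group at an ortho or para position to help it. It judged that the meta methoxy group would add only a mild inductive pull. The forecaster argued that the oxazole ring oxygen para to C8 would donate density to the positions that must carry negative charge. The forecaster concluded that this carbon should be slightly deactivated. The forecaster assumed a weak nucleophile in the pyrrolide, with its charge spread over the ring. It reasoned that a stable chloride anion should pay back only part of the cost to the ring. The forecaster inferred its figure for the barrier from these points.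

The forecaster reasoned that the unaided ring could not hold the negative charge, so both bonds should be substantially engaged at the saddle point. It expected a clear stretch of C8-Cl4. The forecaster expected the nitrogen to come close to C8, since a weak nucleophile would need that proximity before chloride could leave.

The neural network potential OrbMol v2 yielded the coordinates and energies. Throughout, gas-phase free energy (298 K, 1 atm, low modes after Grimme) is meant, counted from the complex of both partners, save where noted. The calculation assigns the step a -27.7 kcal/mol reaction energy from one end of the path to the other, the products staying together as one complex. For the saddle point it yields a 35.7 kcal/mol barrier. The blind guess of 31.0 kcal/mol for the barrier proved 4.7 kcal/mol too low. One starting conformer underlies the barrier.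

Turning to the two changing bonds, GFN2-xTB provided both the charges and the Wiberg bond orders. The saddle point shows C8-N2 with a bond order of 0.43 at the saddle point and C8-Cl4 with a bond order of 0.88. In the reactant the optimised structure has C8-Cl4 measuring 1.75 Å at the path's start. The saddle point has C8-Cl4 at 1.81 Å in the transition structure. The guess of 2.15 Å for C8-Cl4 was 0.34 Å too long. In the product the computed structure has C8-N2 measuring 1.42 Å at the path's product end. The saddle point itself shows C8-N2 of length 1.92 Å in the transition structure. The guess of 1.80 Å for C8-N2 ended up 0.12 Å too short. The potential approximates ωB97M-V/def2-TZVPD. The energy of the saddle point was lowered by three tenths of a kcal/mol, a correction fitted to DFT on related steps.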